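Which bonds have to be made and broken in `Cl[C:4]1=[CH:3]CC[CH:9]=[CH:1]1.N#C[C:6]#[C:7]C#N>>N#C[C:6]1=[C:7](C#N)[C@@H:9]2CC[C@H:3]1[C:4](Cl)=[CH:1]2`?

As drawn, from left to right, this step is a Diels-Alder reaction with an alkyne as the dienophile.

Two bonds form: C3-C6 and C9-C7. No bond breaks outright, and four others change their order. C3-C4 drops to a single bond, C1-C9 drops to a single bond, and C4-C1 rises to a double bond. C6-C7, a triple bond in the alkyne as drawn, is a double bond in the product.

What are the two molecules? The diene is `Cl[C:4]1=[CH:3]CC[CH:9]=[CH:1]1`, a six-membered carbon ring with C3-C4 and C1-C9 as its two double bonds, joined by the single bond C4-C1. Two methylene groups, bonded to each other, complete the ring between C3 and C9. The dienophile is `N#CC#CC#N`, dicyanoacetylene.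

What sits at the reacting atoms? C3, C9 and C1 each carry one hydrogen, and C4 carries the chlorine. C3 and C9, the ends of the diene, each also carry a methylene group. The chlorine stands on an inner carbon of the diene, next to C3 and two bonds away from C9. C6 and C7 each carry a cyano group and no hydrogen.

What is new in the product, `N#C[C:6]1=[C:7](C#N)[C@H:9]2[CH:1]=[C:4](Cl)[C@@H:3]1CC2`? A second six-membered ring now runs through C3, C6, C7, C9, C1 and C4. C3 and C9 are bridgeheads, each with its hydrogen, linked by three two-carbon bridges: the two methylene groups, the pair C6 and C7 with their cyano groups, and the pair C4 and C1 with the chlorine on C4.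

What do the reacting atoms form at the saddle point? There they form a ring of six atoms.

Electronic energies in the gas phase, barriers from the separated molecules; both levels on geometries from B3LYP-D3(BJ)/def2-SVP.

Between M06-2X/def2-TZVP and ωB97M-V/def2-TZVP this step's barrier moves by -0.2 kcal/mol: from 15.0 kcal/mol to 14.8 kcal/mol.

Its class, 78 steps computed alike, has a median of +0.1 kcal/mol for that change, with eight of ten from -0.5 kcal/mol to +0.7 kcal/mol: this step lies inside that span.

A small median move, +0.1 kcal/mol: on a next step of this class computed alike allow for 0.6 kcal/mol around the barrier at M06-2X/def2-TZVP with the median added: so near the sum came to the barrier at ωB97M-V/def2-TZVP in eight of ten or more of these steps.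

This step's own sum, 15.1 kcal/mol, misses its barrier at ωB97M-V/def2-TZVP by 0.3 kcal/mol: within the allowance.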